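The forecaster in this case worked the way a chemist does at the whiteboard: it had the drawing of the reaction, the list of bonds that change, and the question of how the step runs, but it saw no number from any calculation. The drawing is this: `C1CC1[N+:9](=[CH2:6])[O-:1].FC(F)[C:5]#[CH:3]>>FC(F)[C:5]1=[CH:3][CH2:6][N:9](C2CC2)[O:1]1`. As drawn, from left to right, this step is a 1,3-dipolar cycloaddition of a nitrone to an alkyne. Partner A is `[CH2:6]=[N+:9]([O-:1])C1CC1`, which bears O1, C6 and N9, and partner B is `[CH:3]#[C:5]C(F)F`, which bears C3 and C5. Partner A carries a cyclopropyl group on N9, and N9 holds a double bond to the methylene carbon C6 and a single bond to O1, which bears the negative charge. Partner B is a terminal alkyne: C3 carries the hydrogen, and C5 carries the difluoromethyl group. In the product, C6-C3 and O1-C5 are new bonds and a ring of five atoms has closed. C6-N9 drops to a single bond, and the drawing shows a double bond between C3 and C5.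

The forecaster reasoned that the difluoromethyl group should help the alkyne accept attack. It reasoned that the alkyne would also pay a price for losing its straight line. The forecaster judged that these two effects would set the height of the barrier, counted from the complex of the partners. It expected the open carbon end C6 to engage C3 first. The forecaster thought that O1 would trail because it had to close onto the carbon with the difluoromethyl group, and that the carbon-oxygen distance would be the longer one at the saddle point. The forecaster pictured bond formation there as substantial but incomplete, and it concluded that the transition state would be central.

Now to the calculated path, with one convention for what comes: energies are given in free energy (harmonic, 1 M) at ωB97M-V/def2-TZVP//B3LYP-D3(BJ)/def2-SVP in the gas phase, unless something else is named, and a barrier is counted from the complex of the two partners. The path runs in one stage, and its saddle point has a single imaginary frequency of 399i cm-1. Start with the frontier orbitals of the two partners. The gap from the HOMO of partner A to the LUMO of partner B at B3LYP-D3(BJ)/def2-SVP, 6.0 eV, is smaller than the gap from the HOMO of partner B to the LUMO of partner A at B3LYP-D3(BJ)/def2-SVP, 7.7 eV.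

Next, the cost of reaching the saddle point. On the electronic side, the 11.7 kcal/mol of electronic energy to distort partner A, the 10.1 kcal/mol of electronic energy to distort partner B and the electronic interaction energy of -18.5 kcal/mol between them add up to the barrier of 3.3 kcal/mol in electronic energy above the separated molecules at B3LYP-D3(BJ)/def2-SVP in the gas phase. As a free energy, the calculation gives a barrier of 18.1 kcal/mol in free energy (harmonic, 1 M) above the complex of the two partners at ωB97M-V/def2-TZVP//B3LYP-D3(BJ)/def2-SVP in the gas phase. The blind forecast of 21.0 kcal/mol for the barrier in free energy (harmonic, 1 M) above the complex of the two partners at ωB97M-V/def2-TZVP//B3LYP-D3(BJ)/def2-SVP in the gas phase lies 2.9 kcal/mol over the calculated value. Beyond the saddle point lies the product, with a -39.3 kcal/mol reaction energy in free energy (harmonic, 1 M) between the minima at the two ends of the path at ωB97M-V/def2-TZVP//B3LYP-D3(BJ)/def2-SVP in the gas phase.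

The geometry comes next, one new bond at a time. The optimised saddle point has C6-C3 measuring 2.14 Å at the transition state, against C6-C3 measuring 1.51 Å at the product end of the path. The blind forecast of 2.20 Å for C6-C3 at the transition state is 0.06 Å longer than the calculated value and counts as a hit. The bond to oxygen shows O1-C5 measuring 2.15 Å, against O1-C5 measuring 1.36 Å at the product end of the path. On that distance, the blind forecast of 2.42 Å for O1-C5 at the transition state is 0.27 Å longer than the calculated value.

A chemist also wants to see the electrons, and here charges are IAO charges and bond orders are Wiberg bond orders in the IAO basis, at B3LYP-D3(BJ)/def2-SVP. The two new bonds have a bond order of 0.38 for C6-C3 at the transition state and a bond order of 0.29 for O1-C5. Among the bonds the partners brought with them, the same structure has a bond order of 1.38 for C6-N9, a bond order of 2.49 for C3-C5 and a bond order of 1.24 for N9-O1. Between the two molecules, partner A has given up 0.07 e of charge at the transition state, and partner B has taken up 0.07 e of charge at the transition state.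

That leaves the question of where on the path the saddle point stands. Bond by bond, C6-C3 stands at 37% of its change in bond order at the transition state, and O1-C5 stands at 27% of its change in bond order. The two forming bonds have made 32% of their change in bond order on average. The blind forecast that the transition state would be central does not hold: the saddle point is early.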